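The forecaster could see the drawn structures, the list of bonds that change, and the method to be used. It could see no energy, no length and no bond order from the calculation.

What do the structures show? The reactant is `O/N=[CH:8]\[C:2](=[O:3])[NH:9]O`. The carbonyl carbon C2 carries the oxygen O3 and is bonded to C8 on one side and to N9 on the other. C8 is the carbon of the oxime group, and N9 bears a hydroxyl group. The products are `[O+:3]#[C-:2]` and `O/N=[CH:8]\[NH:9]O`. C2-C8 breaks, N9-C2 breaks, and N9-C8 forms, so the nitrogen passes from the carbonyl carbon to its neighbour while C2 and O3 leave as carbon monoxide. At the saddle point C2, C8 and N9 make up a three-membered ring, and O3 stands outside it.

How high should the barrier be? The forecaster reasoned that the lone pair on N9 would let it attack C8 as a nucleophile. It thought that C8 would be somewhat electrophilic, and that the oxime nitrogen could share positive character arising there. The forecaster judged this help to be mild. It argued that two bonds would be given up for one new bond, and that the strong bond of carbon monoxide would be incompletely developed at the saddle point. The step was therefore expected to be costly, at the cheaper end of what the forecaster assumed for losses of carbon monoxide from open chains.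

What should the saddle point look like? The forecaster pictured a fairly symmetric three-centre arrangement. N9-C2 was expected to be stretched beyond its amide distance, and N9-C8 was expected to be partly closed. The forecaster concluded that old and new bonds would both be intermediate, so the transition state should be central.

Now the geometry from the calculation. The nitrogen starts with N9-C2 measuring 1.39 Å at the reactant end of the path, and the optimised saddle point has N9-C2 measuring 1.74 Å at the transition state. The forecast of 1.80 Å for N9-C2 is 0.06 Å longer than the calculated value and counts as a hit.

The bond on the other side of the nitrogen comes next. The same structure shows N9-C8 measuring 1.74 Å, against N9-C8 measuring 1.38 Å at the product end of the path. On this distance, the blind forecast of 1.70 Å for N9-C8 at the transition state is 0.04 Å shorter than the calculated value and counts as a hit.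

What of the carbon-carbon bond? The path begins with C2-C8 measuring 1.49 Å at the reactant end of the path and the saddle point has C2-C8 measuring 1.54 Å at the transition state. The structure is a true saddle point, with a single imaginary frequency of 688i cm-1.

How high is the climb? For the energies, the level is ωB97M-V/def2-TZVP//B3LYP-D3(BJ)/def2-SVP in the gas phase and the energies are given in electronic energy, unless something else is named; a barrier is counted from the minimum at the reactant end of the path. The computed path leads over a barrier of 80.9 kcal/mol in electronic energy above the minimum at the reactant end of the path at ωB97M-V/def2-TZVP//B3LYP-D3(BJ)/def2-SVP in the gas phase. The blind forecast of 52.0 kcal/mol for the barrier in electronic energy above the minimum at the reactant end of the path at ωB97M-V/def2-TZVP//B3LYP-D3(BJ)/def2-SVP in the gas phase lies 28.9 kcal/mol under the calculated value.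

How far have the bonds come at the top? Here bond orders are Wiberg bond orders in the IAO basis and charges are IAO charges, at B3LYP-D3(BJ)/def2-SVP. N9-C8 stands at 48% of its change in bond order at the transition state, and N9-C2 stands at 47% of its change in bond order. C2-C8 stands at 16% of its change in bond order. The three forming and breaking bonds have made 37% of their change in bond order on average. As to the place of the saddle point on the path, the blind forecast that the transition state would be central does not hold: this is an early transition state.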